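The bonds to be made and broken are read off the labelled reaction `CC(C)=[C:3]1[O:1][C:2](=O)[C@H:8]1c1ccoc1>>CC(C)=[C:3]=[O:1].O=[C:2]=[CH:8]c1ccoc1`. As drawn, from left to right, this step is a [2+2] cycloreversion of a 4-alkylidene beta-lactone to two ketenes. The reactant has a four-membered ring of C3, O1, C2 and C8, in which O1 links C3 to the carbonyl carbon C2. Two bonds of this ring break, C8-C3 and C2-O1, which stand opposite each other, and no bond forms between atoms that were apart. O1-C3 rises to a double bond, and C8-C2 rises to a double bond as well. Outside the ring, C3 carries a double bond to a carbon bearing two methyl groups, and in the ketene `CC(C)=[C:3]=[O:1]` C3 is the central carbon, flanked by O1 and that carbon. C2 bears the carbonyl oxygen, and C8 bears one hydrogen and a furan ring, attached through a ring carbon beta to the furan oxygen. C8 is the stereocentre of the reactant; in the ketene `O=[C:2]=[CH:8]c1ccoc1` C2 is the central carbon and C8 its doubly bonded neighbour, a carbon with no stereochemistry. All barriers rest on electronic energies from B3LYP-D3(BJ)/def2-SVP; the structures are the gas-phase ones throughout, and a solvent model is laid on them in single-point calculations; as its zero a barrier has the reactant at its lowest located minimum. The barrier of this step is 52.0 kcal/mol in the gas phase, 48.7 kcal/mol in a conductor-like polarizable continuum model of acetonitrile: the change of medium shifts the barrier by -3.3 kcal/mol. Looking at all 55 counted steps of this class, this change of medium moves the barrier by -4.7 kcal/mol in the median; -7.1 kcal/mol to -2.9 kcal/mol covers eight of ten steps; this step is one of the counted; it lies within that span. For a further step that belongs to this class, the barrier in the conductor-like model of acetonitrile is estimated as the one in the gas phase less 4.7 kcal/mol; that estimate has a margin of 2.4 kcal/mol, the farthest that the span runs from its median; that margin is on the change of medium alone; with 2.4 kcal/mol of margin on 4.7 kcal/mol, eight cases of ten share the sign of the shift, while its size runs from -7.1 kcal/mol to -2.9 kcal/mol. Carried out on this step, the rule gives 52.0 kcal/mol less 4.7 kcal/mol, that is 47.3 kcal/mol, beside 48.7 kcal/mol computed in the conductor-like model of acetonitrile, and that leaves 1.4 kcal/mol, inside the margin; had nothing been taken off, 3.3 kcal/mol would lie between the two.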